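`N[C@@H:1]([CH:5]=O)[C:7](=[O:2])[NH2:4]`

Which bonds have to be made and broken around C1, C5, C7 and N4 in `N[C@@H:1]([CH:5]=O)[C:7](=[O:2])[NH2:4]>>N[CH:1]=[C:7]=[O:2].O=[CH:5][NH2:4]`?

The steps of one class all share one pattern of changing bonds between the same elements; in this step a carbon-nitrogen bond forms, a carbon-carbon bond breaks, a carbon-nitrogen bond breaks and a carbon-carbon single bond becomes a double bond; the members are steps that start from one molecule, taken from two public data sets and computed anew. Membership goes by the changing bonds and by which of them share an atom, not by what else the molecule bears; the largest member has 10 non-hydrogen atoms.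

What does the reactant `[NH2:4][C:7](=[O:2])[C@@H:1](N)[CH:5]=O` carry at its reacting atoms? C1 is a stereocentre with four different groups: an amino group, a hydrogen, the formyl carbon C5 and the amide carbon C7. C5 bears a hydrogen and a doubly bonded oxygen. C7 bears the doubly bonded O2 and the amide nitrogen N4, which carries two hydrogens.

Which bonds change, and between which atoms? N4-C5 forms. C1-C5 breaks, and C7-N4 breaks. C1-C7 rises to a double bond.

Which atoms make up the ring at the saddle point? C1, C7, N4 and C5 form a four-membered ring there, and O2 lies outside it.

What comes out of the step? One molecule becomes two. The first is the aminoketene `N[CH:1]=[C:7]=[O:2]`: C7 now bears double bonds to C1 and O2, and C1 is no longer a stereocentre. The second is formamide, `[NH2:4][CH:5]=O`, in which C5 now bears N4 in place of C1.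

On geometries from B3LYP-D3(BJ)/def2-SVP throughout: electronic energies in the gas phase, with barriers from the minimum at the reactant end of the path. At M06-2X/def2-TZVP this step's barrier is 58.7 kcal/mol, at ωB97M-V/def2-TZVP 59.9 kcal/mol: a move by +1.2 kcal/mol. Of its class 419 steps are computed alike: for them that move has a median of +0.1 kcal/mol, and eight of ten lie between -1.2 kcal/mol and +1.2 kcal/mol: this step lies at the upper edge of that span. In the median the class hardly moves, by +0.1 kcal/mol: what matters is the allowance; for a next step of this class computed alike, add the class's median to its barrier at M06-2X/def2-TZVP and allow 1.3 kcal/mol either way for the barrier at ωB97M-V/def2-TZVP: in the class itself that held for eight of ten or more of the steps. With nothing added this step's barriers at M06-2X/def2-TZVP and at ωB97M-V/def2-TZVP lie 1.2 kcal/mol apart; the class's median added gives a sum of 58.8 kcal/mol, 1.1 kcal/mol away: within the allowance. This step is one of the 419 steps counted.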